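Groups first, read straight off the drawing: `C[C:9](=O)[O:4]/[C:7](C)=[CH:3]\[C:2](c1ccccc1F)=[O:1]>>C[C:9](=O)[O:1]/[C:2](c1ccccc1F)=[CH:3]\[C:7](C)=[O:4]`. C9 is the carbonyl carbon of an acetyl group, with a methyl group and its own carbonyl oxygen on it, and its third bond goes to O4. O4 sits on C7, which also carries a methyl group and is double-bonded to C3. C3 bears one hydrogen and is joined on its other side to C2. C2 is a ketone carbon: it holds the carbonyl oxygen O1 and a phenyl ring with a fluorine at the ortho position, on the ring carbon next to the one joined to C2. The starting molecule is an enol acetate, with the acetyl group on the enol oxygen O4 and an aryl ketone at the other end of the chain C2, C3, C7.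

The acetyl group moves from one oxygen to the other: O1-C9 forms and O4-C9 breaks. Along the chain, O1-C2 drops to a single bond, C2-C3 rises to a double bond, C3-C7 drops to a single bond and C7-O4 rises to a double bond. The product is an enol acetate on the aryl side: O1 now bears the acetyl group, and C7 is now the carbonyl carbon of a methyl ketone.

Of this reaction's class 31 reactions are computed by us and summarised on a card (the numbers of one class's reactions, counted together); each is, as drawn, a 1,5-shift of an acyl group between the two oxygens of an enol ester of a 1,3-dicarbonyl compound; all of them start from an enol ester formed at the acetyl group of a 1,3-diketone or the formyl group of a 3-oxoaldehyde with an aryl or hetaryl group on the ketone carbon or on the shifting acyl carbon; each holds 13 to 16 non-hydrogen atoms in all. At ωB97M-V/def2-TZVP//B3LYP-D3(BJ)/def2-SVP in the gas phase, all energies are electronic; a barrier counts from the minimum at the reactant end of the path. The card's barriers: median 14.0 kcal/mol; eight in ten from 11.5 kcal/mol to 16.0 kcal/mol. As an estimate for a member left out, the median of the others has a mean absolute error of 1.4 kcal/mol; for 55% of the members it lies within two kcal/mol. Estimated from the other members alone, this reaction's barrier is 14.0 kcal/mol. This reaction's own calculation finds a barrier of 14.0 kcal/mol. Among the card's barriers this one lies inside the span that holds eight of ten. The estimate came out exactly right, to the tenth; the card's mean error is 1.4 kcal/mol. At the saddle point, for O1-C9 the card's middle eight tenths run from 1.67 Å to 1.75 Å, the card's estimate is 1.73 Å, the calculated length 1.73 Å; for O4-C9 the card's middle eight tenths run from 1.68 Å to 1.76 Å, the card's estimate is 1.73 Å, the calculated length 1.73 Å.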